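`C[S@@H+:1][SiH2-:9]`

The drawing puts a methyl group and a hydrogen, H1, on the sulfur S1, right next to the silicon Si9: `C[S@@H+:1][SiH2-:9]>>C[S:1][SiH3:9]`. The step drawn here, read from left to right, is a shift of a hydrogen from sulfur to silicon in the Lewis adduct of a silylene with a single thiol molecule, the second half of the insertion into the S-H bond, computed in the gas phase. The reactant, `C[SH+:1][SiH2-:9]`, is one molecule, neutral overall, with opposite formal charges on two neighbouring atoms. S1 is bonded to the methyl carbon, to H1 and to Si9, and bears the formal positive charge. Si9 is bonded to S1 and to two hydrogens of its own, and bears the formal negative charge. H1 is the one atom that changes partner: the S1-H1 bond breaks and the Si9-H1 bond forms. The product, `C[S:1][SiH3:9]`, carries no formal charge. Its new bond is Si9-H1, which gives Si9 three hydrogens, and S1 now bears only the methyl carbon and Si9. In this class one molecule passes through the saddle point; level, geometries and harmonic frequencies: B3LYP-D3(BJ)/def2-SVP; an ideal gas, 298.15 K, 1 atm; barriers count from the reactant at its lowest located minimum. From electronic to Gibbs free energy a barrier adds three changes: zero-point energy, thermal enthalpy, and entropy times minus the temperature. For this step the calculation gives 15.1 kcal/mol in electronic energy and 13.1 kcal/mol in free energy: its correction is -2.0 kcal/mol. Over 141 counted steps of the class: a median correction of -2.2 kcal/mol, -2.8 kcal/mol to -1.7 kcal/mol for four in five; this step's correction lies inside that range. A margin of 0.6 kcal/mol around the electronic barrier less 2.2 kcal/mol took in at least four in five of these steps: keep it for a further step. Applied here the rule yields 12.9 kcal/mol, the calculation 13.1 kcal/mol; that leaves 0.2 kcal/mol, which is inside the margin.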